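Which bonds have to be made and broken in `CC1(C)[CH:5]=[CH:3][CH:4]=[CH:2]1.C1CC1[C:1](C1CC1)=[S:6]>>CC1(C)[C@H:5]2[CH:3]=[CH:4][C@@H:2]1[S:6][C:1]2(C1CC1)C1CC1`? As drawn, from left to right, this step is a hetero-Diels-Alder reaction of a diene with a thiocarbonyl compound. Two bonds form, C5-C1 and C2-S6, and the drawing shows no bond that breaks outright; the other changes are changes of bond order.

Take the molecules in turn. What is the diene? It is a five-membered carbon ring with double bonds C5-C3 and C4-C2, joined through the single bond C3-C4. Each of C5, C3, C4 and C2 carries one hydrogen. C5 and C2 are the two ends of the diene, and each is bonded to the one ring carbon outside it, which bears two methyl groups and no hydrogen.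

And the other partner? It is a thioketone: C1 is double-bonded to the sulfur S6 and carries two cyclopropyl groups. S6 has no other substituent.

What does each reacting atom receive? C5 gains C1 as a bonding partner, and C2 gains S6. C5-C3 drops to a single bond, and so does C4-C2. C3-C4 rises to a double bond. C1-S6 drops to a single bond.

What is new in the product? It has a six-membered ring made up of C5, C3, C4, C2, S6 and C1, and the dimethyl-bearing carbon bridges C5 and C2. C1 is now a saturated carbon that keeps its two cyclopropyl groups, and S6 is a ring sulfur between C1 and C2.

The class here is one where two molecules meet at the saddle point; the barriers stand above the separated molecules, and B3LYP-D3(BJ)/def2-SVP supplied energies, geometries and harmonic frequencies, for ideal gases at 298.15 K, 1 atm each. To the electronic barrier are added the changes in zero-point energy and thermal enthalpy and the entropy term, which is minus the temperature times the change in entropy. This step's barrier goes from 12.0 kcal/mol in electronic energy to 27.6 kcal/mol in free energy: by +15.6 kcal/mol. By itself the entropy term is +14.9 kcal/mol: two molecules that moved freely are one unit at the saddle point, and that motion is now vibration. 148 of this class's steps give a median correction of +14.7 kcal/mol; their middle four fifths span +13.8 kcal/mol to +15.8 kcal/mol; the step told here lies inside that range. Add 14.7 kcal/mol to a further step's electronic barrier to estimate its barrier in free energy; of the class's counted steps at least four in five lay within the margin, 1.1 kcal/mol. Here: 12.0 kcal/mol plus 14.7 kcal/mol makes 26.7 kcal/mol, against 27.6 kcal/mol computed: 0.9 kcal/mol apart, inside the margin.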